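How much does the barrier of this step depend on the kind of calculation, and what do I allow for on a next step of its kind?

Let us start from the step as drawn, `C[C:9](=[O:5])/[C:6](O)=[C:3](\C)N>>C[C:9]12[O:5][C:6]1(O)[C:3]2(C)N`. Sorted by what happens to the bonds, this step stands with steps that start from one molecule, from a public data set, recomputed alike, in which likewise a carbon-carbon bond forms, a carbon-oxygen bond forms, a carbon-carbon double bond becomes a single bond and a carbon-oxygen double bond becomes a single bond. For the class it counts which bonds change and which of them share an atom, nothing else in the molecule; no member has more than 9 non-hydrogen atoms.

Look at what sits on the reacting atoms of the one reactant molecule. C9 is a carbonyl carbon: it carries a methyl group, a double bond to O5 and a single bond to C6. C6 carries a hydroxyl group and is joined by its double bond to C3. C3 carries a methyl group and an amino group. The four atoms make an open chain, O5, C9, C6, C3, with O5 and C3 at its two ends, and the reactant holds no ring.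

In this step C9-C3 forms, linking the carbonyl carbon to the end of the double bond, and C6-O5 forms, linking the carbonyl oxygen to the carbon with the hydroxyl group. C6-C3 drops to a single bond, and C9-O5 drops to a single bond. What is new in the product is a pair of rings of three atoms that share the edge between C9 and C6: one ring holds O5, the other holds C3, and C9, C6 and C3 each now carry four single bonds.

Electronic energies in the gas phase, barriers from the minimum at the reactant end of the path; both levels on geometries from B3LYP-D3(BJ)/def2-SVP. This step's barrier is 92.6 kcal/mol at B3LYP-D3(BJ)/def2-SVP and 91.1 kcal/mol at ωB97M-V/def2-TZVP: it moves by -1.5 kcal/mol. Over 118 steps of the class, computed alike, that change has a median of -2.7 kcal/mol; its middle eight tenths run from -4.7 kcal/mol to -1.2 kcal/mol: this step lies inside that span. Take the barrier at B3LYP-D3(BJ)/def2-SVP of a next step computed alike and add the median of its class; the barrier at ωB97M-V/def2-TZVP should lie within 2.0 kcal/mol of that: the sum lay that near in eight of ten or more of the steps counted. This step's own two misses: 1.5 kcal/mol with nothing added, 1.2 kcal/mol with the median added (89.9 kcal/mol against 91.1 kcal/mol); the second is within the allowance. This step is one of the 118 steps counted.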